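`C[C@@H:6]1[O:2][C:4](=O)[CH2:1][CH:3]=[C:9]1Oc1ccccc1`

Reading the groups off the drawing: C6 carries a methyl group and a hydrogen and is the drawn stereocentre, with O2 and C9 as its neighbours in the ring. C9 carries the phenoxy group, attached through its oxygen, and is one end of the ring double bond. C3 is the other end of that double bond and carries a single hydrogen. C1 is a methylene between C3 and C4. C4 is the carbonyl carbon, bonded to its carbonyl oxygen outside the ring and to O2 in the ring, so the ester group lies inside the ring.

The reactant with labels is `C[C@@H:6]1[O:2][C:4](=O)[CH2:1][CH:3]=[C:9]1Oc1ccccc1`. Its ring has six atoms, five carbons and one oxygen.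

The whole change as drawn is `C[C@@H:6]1[O:2][C:4](=O)[CH2:1][CH:3]=[C:9]1Oc1ccccc1>>C/[CH:6]=[C:9](\Oc1ccccc1)[CH:3]=[CH2:1].O=[C:4]=[O:2]`. In this one step C1-C4 breaks and C6-O2 breaks, which opens the ring at two places and releases C4, O2 and the carbonyl oxygen as one unit. In the same step C1-C3 rises to a double bond, C9-C6 rises to a double bond, C3-C9 drops to a single bond and O2-C4 rises to a double bond.

That unit is carbon dioxide, `O=C=O`. The other four ring carbons stay linked as the chain of the diene `C=C/C(=C/C)Oc1ccccc1`, with labels `C/[CH:6]=[C:9](\Oc1ccccc1)[CH:3]=[CH2:1]`. C1 is now the methylene end of that chain, and C3 next to it keeps its hydrogen. The phenoxy group stays on C9, an inner carbon of the diene. The methyl group stays on C6, which keeps its hydrogen and sits at the other end of the diene as a double-bond carbon, so the stereocentre of the reactant is gone.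

This reaction's class has a card, which rests on 55 reactions of our own computing; each is, as drawn, a retro-hetero-Diels-Alder loss of carbon dioxide from a 3,6-dihydro-2-pyranone to a diene, and has a path that joins its two ends; all of them are computed here along the path that forms the new stereogenic double bond in the (Z) form, and start from a 3,6-dihydro-2-pyranone with groups at position 6 and on the double bond; this reaction, of which the same holds, is not among them. A barrier counts from the minimum at the reactant end of the path; all energies are electronic, at ωB97M-V/def2-TZVP//B3LYP-D3(BJ)/def2-SVP in the gas phase. The card's median barrier, 46.4 kcal/mol, serves as the estimate for this reaction; eight of ten of the card's barriers lie between 42.1 kcal/mol and 50.2 kcal/mol. As an estimate for a member left out, the median of the others has a mean absolute error of 2.9 kcal/mol; for 31% of the members it lies within two kcal/mol. For this reaction the calculation gives a barrier of 40.4 kcal/mol. That lies under the lower end of the span of the card's middle eight tenths. The estimate came out 6.0 kcal/mol too high, a miss larger than the card's mean error of 2.9 kcal/mol. At the saddle point, for C1-C4 eight of ten of the card's reactions have 1.72 Å to 1.79 Å; their median, the estimate, is 1.76 Å, and the calculation gives 1.73 Å, 0.03 Å from it; for C6-O2 eight of ten of the card's reactions have 2.19 Å to 2.29 Å; their median, the estimate, is 2.25 Å, and the calculation gives 2.21 Å, 0.04 Å from it. As judged by how far its bonds have changed, the saddle point is central.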